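The forecaster reasoned that in `c1cc(F)ccc1/C=C/C(/C=C/c1cc(c(cc1)OC[C:6]#[CH:4])OC)=O.C1CCC([N:9]=[N+:2]=[N-:3])CC1>>C1CCCC([n:9]2[n:2][n:3][c:6]([cH:4]2)COc2ccc(/C=C/C(/C=C/c3ccc(F)cc3)=O)cc2OC)C1` the azide would act as the three-atom partner and the terminal alkyne as the two-atom partner. The forecaster was shown the structures, the bonds that change, the method and the questions, and no number.

The reaction is a cycloaddition of an azide to a terminal alkyne that gives the 1,4-triazole.

Two bonds form, C4-N9 and C6-N3. C4 is the terminal alkyne carbon and carries a hydrogen, and C6 carries the methylene of the ether. N9 bears the cyclohexyl ring, N2 is the central azide nitrogen, and N3 is the terminal one.

How high should the barrier be? The forecaster judged that the enone and aryl portions would have little direct effect, since the methylene and ether oxygen would insulate them from the triple bond. It thought the oxygen's pull on the propargylic carbon would lower the alkyne's frontier orbitals and would help a little. The alkyl azide was thought to be unactivated. The forecaster reasoned that the main cost would be bending the azide and the alkyne away from linearity. It expected the exclusion of zero-point and entropy terms to take a little away. The forecaster concluded that the barrier would be typical of an unactivated azide and alkyne pair.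

Which forming bond should be the shorter at the transition state? The forecaster reasoned that N3 would approach more closely, since it would be unencumbered and would carry substantial orbital density. It argued that N9 would have to rehybridise as the azide bent, and that its bond to C4 would lag slightly.

How high is the barrier in the calculation?

The neural network potential OrbMol v2 supplied energies and coordinates. The potential was built to copy ωB97M-V with def2-TZVPD. A small network trained on like steps at the potential's target DFT level corrected geometries and energies alike. Gas-phase electronic energy is meant, measured from the complex of both partners.

For this step the computation shows a 27.4 kcal/mol barrier; the blind guess of 21.0 kcal/mol for the barrier came out 6.4 kcal/mol too low. The reaction itself comes in at a -68.1 kcal/mol reaction energy between the minima at either end. The start is one located arrangement of the partners, in one conformer, which need not be the lowest.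

How far have the bonds changed at the transition state? GFN2-xTB supplied charges and Wiberg bond orders. The two forming bonds show a bond order of 0.27 for C4-N9 in the transition structure and a bond order of 0.25 for C6-N3. Within the alkyne and the azide, the optimised structure shows a bond order of 2.59 for C4-C6, a bond order of 1.47 for N9-N2 and a bond order of 2.10 for N2-N3.

What are the lengths of the forming bonds? The product has C4-N9 of length 1.35 Å at the end of the path and C6-N3 measuring 1.35 Å at the path's product end. The saddle point has a C4-N9 length of 2.09 Å in the transition state; the forecast of 2.20 Å for C4-N9 turned out 0.11 Å too long. Its other forming bond shows C6-N3 at 2.20 Å at the saddle point; the forecast of 2.12 Å for C6-N3 ended up 0.08 Å too short. The guess that C6-N3 would be the shorter forming bond did not hold.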